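Which bonds change in the step `COC(OC)[C@H]1CC/[C:2](=[O+:4]/[O-:8])[CH2:7]C1>>COC(OC)[C@H]1CC[C:2]([O:4][OH:8])=[CH:7]C1`, and what barrier does the calculation give for it?

The bond H7-O8 forms and the bond H7-C7 breaks. As drawn, from left to right, this step is a 1,4-shift of a hydrogen from the syn alkyl group of a carbonyl oxide to its end oxygen.

The reactant `COC(OC)C1CC[C:2](=[O+:4][O-:8])[CH2:7]C1` is a carbonyl oxide built on a six-membered carbon ring. Ring carbon C2 is double-bonded to O4, which bears a positive formal charge, and O4 is joined to the terminal oxygen O8, which bears a negative formal charge. C7 is a ring neighbour of C2 and carries H7 and one further hydrogen. The ring carbon opposite C2 bears a dimethoxymethyl group, with two methoxy groups on a single carbon. The product `COC(OC)[C@@H]1C[CH:7]=[C:2]([O:4][OH:8])CC1` is a hydroperoxide on a cyclohexene ring, and neither of its oxygens carries a formal charge. H7 passes from C7 to O8, which makes O8 the hydroxyl oxygen of the hydroperoxide. C2-O4 drops to a single bond and C7-C2 rises to a double bond, and C7 is left with one hydrogen.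

As its zero a barrier has the reactant at its lowest located minimum; the barriers told here are electronic energies, all at B3LYP-D3(BJ)/def2-SVP; nothing was optimised in a solvent model: the gas-phase geometries are kept, and the energy in such a model is computed on them as they are. For this step a barrier of 15.4 kcal/mol in the gas phase stands beside one of 17.0 kcal/mol in a conductor-like polarizable continuum model of toluene: the change of medium shifts the barrier by +1.6 kcal/mol. Across the 62 steps counted in this class, eight of ten shifts lie from +0.5 kcal/mol to +1.6 kcal/mol, around a median of +1.0 kcal/mol; this step, itself counted, lies at the upper edge of that span. If a further step of this class is in question, the estimate of the barrier in the conductor-like model of toluene is the value in the gas phase plus 1.0 kcal/mol; the margin on that is 0.6 kcal/mol (so far does the span reach from its median); the margin is as wide as the shift scatters in the class and says nothing of a model's accuracy; at 0.6 kcal/mol the margin is over half of the median's 1.0 kcal/mol: the rule says which way the barrier shifts rather than how far. This step's barrier by the rule is 15.4 kcal/mol plus 1.0 kcal/mol, which is 16.4 kcal/mol, beside 17.0 kcal/mol computed in the conductor-like model of toluene, and that leaves 0.6 kcal/mol, inside the margin; with nothing added the gap would be 1.6 kcal/mol.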